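How high is the barrier of this step, and what does that number depend on?

Let us begin with the drawing: `Br[c:1]1[cH:5][cH:2]o[cH:8]1.c1ccc(/[CH:9]=[N:7]/c2ncco2)cc1>>Br[C:1]1=[CH:5][C@@H:2]2O[C@H:8]1[C@@H:9](c1ccccc1)[N:7]2c1ncco1`. In the bromofuran, C2 and C8 are the two ring carbons bonded to the oxygen, and the bromine sits on C1, a neighbour of C8. In the imine, C9 carries the phenyl group and N7 carries the oxazole ring. The bonds C8-C9 and C2-N7 form, C9-N7 drops to a single bond, and C1-C5 rises to a double bond. As drawn, from left to right, this step is a hetero-Diels-Alder reaction of a diene with a heterodienophile. At the transition state the reacting atoms form a ring of six atoms, and its shape is exo.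

From these structures, what would one expect? The forecaster reasoned that the furan ring would have to surrender its aromatic stabilisation at the saddle point. It expected the two aryl groups to add to the cost of an ordinary cycloaddition. The forecaster reasoned that two new sigma bonds would be gained. It expected the lost ring stabilisation and the lost conjugation of the imine with phenyl to offset this gain, and that the reaction should end slightly downhill.

Now for the calculation. Energies are given in electronic energy at ωB97M-V/def2-TZVP//B3LYP-D3(BJ)/def2-SVP in the gas phase and a barrier is counted from the separated molecules, unless something else is named. The climb from the two molecules comes out as a barrier of 19.8 kcal/mol at ωB97M-V/def2-TZVP//B3LYP-D3(BJ)/def2-SVP in the gas phase, in electronic energy, above the separated molecules. The blind forecast of 24.0 kcal/mol for the barrier in electronic energy above the separated molecules at ωB97M-V/def2-TZVP//B3LYP-D3(BJ)/def2-SVP in the gas phase lies 4.2 kcal/mol over the calculated value.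

The same saddle point can be quoted in other kinds of energy. The next kind gives a barrier of 20.9 kcal/mol at ωB97M-V/def2-TZVP//B3LYP-D3(BJ)/def2-SVP in the gas phase, in electronic energy with zero-point energy, above the separated molecules. The enthalpy of activation is the heat content of the saddle point minus that of the separated molecules, with zero-point and thermal energy counted in. For this step the calculation has a barrier of 20.4 kcal/mol at ωB97M-V/def2-TZVP//B3LYP-D3(BJ)/def2-SVP in the gas phase, in enthalpy, above the separated molecules. Free energy comes next, with a barrier of 34.6 kcal/mol at ωB97M-V/def2-TZVP//B3LYP-D3(BJ)/def2-SVP in the gas phase, in free energy (harmonic, 1 atm), above the separated molecules. The treatment of the low modes gives a barrier of 35.6 kcal/mol at ωB97M-V/def2-TZVP//B3LYP-D3(BJ)/def2-SVP in the gas phase, in free energy (low modes after Grimme, 1 atm), above the separated molecules. Changing the standard state gives a barrier of 32.7 kcal/mol at ωB97M-V/def2-TZVP//B3LYP-D3(BJ)/def2-SVP in the gas phase, in free energy (harmonic, 1 M), above the separated molecules. The low-mode treatment at that standard state gives a barrier of 33.7 kcal/mol at ωB97M-V/def2-TZVP//B3LYP-D3(BJ)/def2-SVP in the gas phase, in free energy (low modes after Grimme, 1 M), above the separated molecules.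

Now keep the geometries and vary the method. One set of structures, the saddle point and the minima on both sides as optimised at B3LYP-D3(BJ)/def2-SVP, gives a barrier in electronic energy above the separated molecules in the gas phase of 18.7 kcal/mol at B3LYP-D3(BJ)/def2-SVP, 22.1 kcal/mol at B3LYP-D3(BJ)/def2-TZVP, 14.7 kcal/mol at PBE0-D3(BJ)/def2-SVP, 17.2 kcal/mol at PBE0-D3(BJ)/def2-TZVP and 19.8 kcal/mol at ωB97M-V/def2-TZVP. Set against the level of the geometries, going from B3LYP-D3(BJ)/def2-SVP to B3LYP-D3(BJ)/def2-TZVP//B3LYP-D3(BJ)/def2-SVP, in electronic energy in the gas phase, raises the barrier, counted from the separated molecules, by 3.4 kcal/mol. With the other functional, going from B3LYP-D3(BJ)/def2-SVP to PBE0-D3(BJ)/def2-SVP//B3LYP-D3(BJ)/def2-SVP, in electronic energy in the gas phase, lowers the barrier, counted from the separated molecules, by 4.0 kcal/mol. In the same comparison, going from B3LYP-D3(BJ)/def2-SVP to PBE0-D3(BJ)/def2-TZVP//B3LYP-D3(BJ)/def2-SVP, in electronic energy in the gas phase, lowers the barrier, counted from the separated molecules, by 1.5 kcal/mol.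

Where does the step lead? The path has a 1.6 kcal/mol reaction energy at ωB97M-V/def2-TZVP//B3LYP-D3(BJ)/def2-SVP in the gas phase, in electronic energy, between the minima at the two ends of the path. The geometry's own level gives an 8.9 kcal/mol reaction energy at B3LYP-D3(BJ)/def2-SVP in the gas phase, in electronic energy, between the minima at the two ends of the path. The two sides show a -6.5 kcal/mol reaction energy at ωB97M-V/def2-TZVP//B3LYP-D3(BJ)/def2-SVP in the gas phase, in electronic energy, between the separate, relaxed molecules of the two sides. The blind forecast of -7.0 kcal/mol for the reaction energy in electronic energy between the separate, relaxed molecules of the two sides at ωB97M-V/def2-TZVP//B3LYP-D3(BJ)/def2-SVP in the gas phase lies 0.5 kcal/mol under the calculated value and counts as a hit.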